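Start with the drawing: `CS(=O)(=O)[N:4]=[N+:3]=[N-:8].C[C:5](CC#N)=[CH2:9]>>CS(=O)(=O)[N:4]1[N:3]=[N:8][C@:5](C)(CC#N)[CH2:9]1`. N4 carries the methylsulfonyl group. Its neighbour N3 stands in the middle of the azide chain, and N8 is the bare end of that chain. On the alkene, C5 bears a methyl group and a cyanomethyl group, while C9 is a methylene end with hydrogens alone.

Which bonds have to change? Two bonds form, N4-C9 and N8-C5, and a ring of five atoms closes through N4, N3, N8, C5 and C9. N4-N3 drops to a single bond. C9-C5 drops to a single bond as well. As drawn, from left to right, this step is a 1,3-dipolar cycloaddition of an azide to an alkene.

One saddle point lies between the two ends of this path, yet its barrier can be quoted as several different numbers. How high is it? From where is it counted? What do other levels make of the same structures? What does a surrounding medium do to it?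

Height comes first, and height needs a convention: energies are given in electronic energy at ωB97M-V/def2-TZVP//B3LYP-D3(BJ)/def2-SVP in the gas phase and a barrier is counted from the separated molecules, unless something else is named. The step has a 19.3 kcal/mol barrier above the separated molecules, in electronic energy at ωB97M-V/def2-TZVP//B3LYP-D3(BJ)/def2-SVP in the gas phase.

The separated molecules are one possible starting point. The two molecules also form a complex at the reactant end of the path, and that minimum is a second starting point. Where does a count from there land? The same saddle point now stands at a 26.9 kcal/mol barrier above the complex of the two partners, in electronic energy at ωB97M-V/def2-TZVP//B3LYP-D3(BJ)/def2-SVP in the gas phase. How far apart do the two zeros lie? Counted from the complex of the two partners the barrier in electronic energy at B3LYP-D3(BJ)/def2-SVP in the gas phase is 11.7 kcal/mol higher than counted from the separated molecules. Keep basis-set superposition in mind: with a double-zeta basis, partners that sit close use each other's basis functions, so the complex and the saddle point both come out a few kcal/mol too low relative to the separated molecules.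

With the zero settled, does the height depend on the method when the structures stay fixed? Keeping the structures of the saddle point and of the minima on both sides as B3LYP-D3(BJ)/def2-SVP gave them, the barrier in electronic energy above the separated molecules in the gas phase is 11.5 kcal/mol at B3LYP-D3(BJ)/def2-SVP, 11.9 kcal/mol at PBE0-D3(BJ)/def2-SVP, 16.0 kcal/mol at PBE0-D3(BJ)/def2-TZVP and 19.3 kcal/mol at ωB97M-V/def2-TZVP. Each of these values can also be read against the level that produced the geometry. Going from B3LYP-D3(BJ)/def2-SVP to PBE0-D3(BJ)/def2-SVP//B3LYP-D3(BJ)/def2-SVP, in electronic energy in the gas phase, moves the barrier, counted from the separated molecules, by 0.4 kcal/mol: the two values count as about the same. In the second comparison, going from B3LYP-D3(BJ)/def2-SVP to PBE0-D3(BJ)/def2-TZVP//B3LYP-D3(BJ)/def2-SVP, in electronic energy in the gas phase, raises the barrier, counted from the separated molecules, by 4.5 kcal/mol.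

What remains is the medium, with two continuum models for each of two solvents. For the first solvent, at B3LYP-D3(BJ)/def2-SVP, in electronic energy, a conductor-like polarizable continuum model of toluene in place of the gas phase raises the barrier, counted from the separated molecules, by 1.8 kcal/mol. Beside it, at B3LYP-D3(BJ)/def2-SVP, in electronic energy, the SMD (solvation model based on density) continuum model of toluene in place of the gas phase moves the barrier, counted from the separated molecules, by 0.0 kcal/mol: the two values count as about the same. For the second solvent, at B3LYP-D3(BJ)/def2-SVP, in electronic energy, a conductor-like polarizable continuum model of acetonitrile in place of the gas phase raises the barrier, counted from the separated molecules, by 3.2 kcal/mol. Beside that, at B3LYP-D3(BJ)/def2-SVP, in electronic energy, the SMD (solvation model based on density) continuum model of acetonitrile in place of the gas phase raises the barrier, counted from the separated molecules, by 1.4 kcal/mol.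

Where does the step lead, once the ring stands? The step closes with a reaction energy that comes to -23.1 kcal/mol between the minima at the two ends of the path, in electronic energy at ωB97M-V/def2-TZVP//B3LYP-D3(BJ)/def2-SVP in the gas phase. The calculation finds a reaction energy that comes to -17.7 kcal/mol between the minima at the two ends of the path, in electronic energy at B3LYP-D3(BJ)/def2-SVP in the gas phase.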